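`CCC[C-:5]([CH:3]=[CH2:2])[N+:7]#[C:8]C>>CCC[C:5]1=[CH:3][CH2:2][C:8](C)=[N:7]1`

`CO[C-:5]([CH:3]=[CH2:2])[N+:7]#[C:8]C>>CO[C:5]1=[CH:3][CH2:2][C:8](C)=[N:7]1`

The two reactions drawn here belong to one class: read from left to right, each is a 1,5-electrocyclisation of a C-vinyl nitrile ylide.

Both the propyl member and the methoxy member are built on the same skeleton. A vinyl group, made up of C3 and C2, sits on C5. C5 carries the formal negative charge and is bonded to N7. N7 carries the formal positive charge and is triply bonded to C8, which bears a methyl group. In both reactions C8-C2 forms and no bond breaks. C3-C2 drops to a single bond, C5-C3 rises to a double bond, and the carbon-nitrogen triple bond becomes a double bond. The one change is the group on C5: a propyl chain attached through carbon in the propyl member, a methoxy group attached through oxygen in the methoxy member. C5 is neither end of the new bond; it lies one atom from each end, with C3 on one side and N7 on the other. Each product is a neutral five-membered ring containing one nitrogen and one methylene.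

The kind of energy and the level stay the same throughout: electronic energy, at B3LYP-D3(BJ)/def2-SVP; each structure is the one optimised in the gas phase, and the solvent model is laid on it by a single point; both members' barriers are counted from the reactant at its lowest located minimum; two barriers that lie 1.0 kcal/mol or less apart count as too close to call.

The propyl member comes to a barrier of 12.6 kcal/mol in the gas phase, the methoxy member to one of 10.1 kcal/mol; the methoxy member's is the lower by 2.5 kcal/mol.

The barriers in a conductor-like polarizable continuum model of toluene are 12.4 kcal/mol for the propyl member and 10.0 kcal/mol for the methoxy member; between the two lies a gap of 2.4 kcal/mol, the methoxy member being the lower.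

From the gas phase to the conductor-like model of toluene the propyl member's barrier moves by -0.2 kcal/mol and the methoxy member's by -0.1 kcal/mol: the gap (the methoxy member's barrier less the propyl member's) goes from -2.5 kcal/mol to -2.4 kcal/mol and so moves by 0.1 kcal/mol.

With 112 pairs of 98 reactions of this class counted, 0.1 kcal/mol is the median size of a barrier's move and 0.1 kcal/mol that of a gap's; eight of ten gaps move by 0.3 kcal/mol or less; counted over the 57 pairs whose gap is called in the gas phase: the same order in the conductor-like model of toluene in 53, the other order in none, too close to call in 4; the count holds this pair too.

Turning to a further pair of the class, the gap in the conductor-like model of toluene is estimated as the gap in the gas phase, plus or minus 0.3 kcal/mol in eight cases of ten; against a gap's 0.1 kcal/mol, a barrier's own median move is 0.1 kcal/mol: no more; none of these numbers says how accurate the continuum model is.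

This pair's gap moves by 0.1 kcal/mol, within the 0.3 kcal/mol that eight of ten keep; and the order stands: the lower barrier is the methoxy member's in the gas phase and in the conductor-like model of toluene.

How often such an estimate holds was counted on some computed cases of the class; for further cases it may hold less often.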